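The bonds to be made and broken are read from the labelled reaction `[BH3-:5][NH3+:6].CCC[N:1]=[CH2:9]>>[BH2:5][NH2:6].CCC[NH:1][CH3:9]`: H6-N1 and H5-C9 form, H6-N6 and B5-H5 break. The step drawn here, read from left to right, is a transfer of two hydrogens from an amine borane to an imine. In the amine borane `[BH3-:5][NH3+:6]`, B5 and N6 are bonded to each other; B5 carries three hydrogens and a formal negative charge, and N6 carries three hydrogens and a formal positive charge. The imine `[CH2:9]=[N:1]CCC` has its double bond between C9 and N1; C9 is a methylene end, and N1 bears a propyl group. H6 passes from N6 to N1, and H5 passes from B5 to C9. C9-N1 drops to a single bond. In the product `[BH2:5][NH2:6]`, B5 and N6 each hold two hydrogens and carry no formal charge. In the amine `CCC[NH:1][CH3:9]`, N1 holds the former H6, and C9 is a methyl carbon.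

Barriers are told in electronic energy, at B3LYP-D3(BJ)/def2-SVP; nothing was optimised in a solvent model: the gas-phase geometries are kept, and the energy in such a model is computed on them as they are; each barrier stands above the separated molecules. For this step the calculation gives a barrier of 4.2 kcal/mol in the gas phase and of 9.4 kcal/mol in a conductor-like polarizable continuum model of toluene; that makes a shift of +5.2 kcal/mol. Taking the 122 counted steps of the class together, the median of the shifts is +5.2 kcal/mol, and +3.7 kcal/mol to +6.1 kcal/mol is the span of eight in ten; this step belongs to those counted and lies within that span. Turning to a further step of this class, the class's rule gives that step's barrier in the conductor-like model of toluene as the one in the gas phase plus 5.2 kcal/mol, the margin being 1.5 kcal/mol, the farthest that the span runs from its median; the margin speaks of the shift alone and leaves open whether the continuum model is right. For the step at hand, 4.2 kcal/mol plus 5.2 kcal/mol gives 9.4 kcal/mol, the very value computed in the conductor-like model of toluene, to the tenth; without the 5.2 kcal/mol of the rule the gap is 5.2 kcal/mol. With the geometries unchanged, a better level, ωB97M-V/def2-TZVP, gives this step a gas-phase barrier of 12.0 kcal/mol.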